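I start with the frontier orbitals, so I name the two molecules. Partner A is `O=[C:5]=[C:9](F)F`, which bears C5 and C9, and partner B is `C[C:1]#[C:6]C1CCC1`, which bears C1 and C6. Partner A has the HOMO of partner A at -6.6 eV at B3LYP-D3(BJ)/def2-SVP and the LUMO of partner A at -2.8 eV at B3LYP-D3(BJ)/def2-SVP. Partner B has the HOMO of partner B at -6.7 eV at B3LYP-D3(BJ)/def2-SVP and the LUMO of partner B at 1.2 eV at B3LYP-D3(BJ)/def2-SVP. I pair each filled orbital with the other partner's empty one. Which pairing lies closer? The gap from the HOMO of partner A to the LUMO of partner B at B3LYP-D3(BJ)/def2-SVP, 7.8 eV, is larger than the gap from the HOMO of partner B to the LUMO of partner A at B3LYP-D3(BJ)/def2-SVP, 3.9 eV.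

Now I draw the whole step: `O=[C:5]=[C:9](F)F.C[C:1]#[C:6]C1CCC1>>C[C:1]1=[C:6](C2CCC2)[C:5](=O)[C:9]1(F)F`. The step drawn here, read from left to right, is a [2+2] cycloaddition of a ketene with an alkyne to a cyclobutenone.

I read the atoms. C9 carries two fluorines. C5 carries the oxygen. C1 carries a methyl group. C6 carries a cyclobutyl ring. Two bonds form, C9-C1 and C5-C6. C9-C5 drops to a single bond. C6-C1 is a triple bond in partner B and a double bond in the product. The product holds a four-membered ring with a ketone in it.

Three questions now. Does one new bond run ahead of the other? Where on the road from partners to product does the saddle point lie? How high is it?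

I go to the saddle point, which has a single imaginary frequency of 246i cm-1. Its geometry shows C9-C1 at 2.76 Å and C5-C6 at 1.90 Å at the transition state. For scale I set beside these C9-C1 at 1.52 Å at the product end of the path and C5-C6 at 1.50 Å.

I need a yardstick for each bond. By bond order is meant the Wiberg bond order in the IAO basis, by charge the IAO charge, at B3LYP-D3(BJ)/def2-SVP. C9-C1 stands at 8% of its change in bond order at the transition state, and C5-C6 stands at 36% of its change in bond order. I commit to the sequence: along the path C5-C6 changes before C9-C1. And the second question? The saddle point is early, and the path runs in one stage.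

Which partner gives electrons? Partner B has given up 0.28 e of charge at the transition state.

Now the height. Here the level is ωB97M-V/def2-TZVP//B3LYP-D3(BJ)/def2-SVP in the gas phase, energies are told in electronic energy and a barrier is measured from the complex of the two partners, save where something else is named. The calculation gives a 6.9 kcal/mol barrier in electronic energy above the complex of the two partners at ωB97M-V/def2-TZVP//B3LYP-D3(BJ)/def2-SVP in the gas phase. Where does the step end? I land on a -71.1 kcal/mol reaction energy in electronic energy between the minima at the two ends of the path at ωB97M-V/def2-TZVP//B3LYP-D3(BJ)/def2-SVP in the gas phase.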